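What the forecaster could see: the structures, the bonds that change, the level, the medium and the question asked. What it could not see: a single number of the calculation.

The step as drawn: `CC(=O)C[S:3]C.C1CC[CH:5]([Br:7])C1>>CC(=O)C[S@@+:3](C)[CH:5]1CCCC1.[Br-:7]`. The step drawn here, read from left to right, is a bimolecular alkylation of a sulfide by an alkyl halide to a sulfonium salt. Partner A is `C[S:3]CC(C)=O`, which bears S3, and partner B is `[Br:7][CH:5]1CCCC1`, which bears C5 and Br7.

Reading the drawing first. In partner A, S3 carries a methyl group and a methylene, and the methylene leads on to a ketone carbonyl. Partner B is a five-membered carbon ring with one bromine on it. That bromine is Br7, and the ring carbon bearing it is C5. S3-C5 forms and C5-Br7 breaks, in the same step. Two neutral molecules stand on the left; a sulfonium cation and a bromide anion stand on the right.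

Now the forecast, from the structures alone. One would expect S3 to attack C5 from the side opposite Br7. The forecaster reasoned that neutral partners going over to ions would give a transition state with charge separation. That separation should be stabilised by the polar medium. The forecaster reasoned that the carbonyl one carbon away from S3 would pull electron density inductively and leave the sulfur lone pairs less available. That should put the barrier above what a simple sulfide would need. Two ring carbons and their hydrogens should obstruct the rear approach to C5, and the ring would have to flatten there at some cost. The forecaster judged bromide a good leaving group. It reasoned that the charge separation would develop only as C5-Br7 stretched. The forecaster also reasoned that the large, soft sulfur would bond from a long way off. The forecaster concluded that the transition state would be central. The forecaster guessed a length for each of the two bonds at that point, and it guessed a barrier above the complex of the two partners.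

Now the calculation. It locates a transition state with a single imaginary frequency of 268i cm-1. Two bonds move in that mode. Of the stretching of the two forming and breaking bonds in the imaginary mode, S3-C5 makes up 55%.

Geometry next, one bond at a time. The new bond settles at S3-C5 at 1.84 Å at the product end of the path. The optimised structure has S3-C5 at 2.70 Å at the transition state. The forecast of 2.50 Å for S3-C5 came out 0.20 Å too short.

The other bond starts from C5-Br7 at 2.03 Å at the reactant end of the path. The same optimised structure has C5-Br7 at 2.79 Å at the transition state. The forecast of 2.50 Å for C5-Br7 came out 0.29 Å too short.

Lengths say where the atoms are, and the bonding needs its own measure. The bond orders are of Wiberg's kind, in the IAO basis and the charges are IAO charges, at B3LYP-D3(BJ)/ma-def2-SVP (with p functions on hydrogen). The saddle point carries a bond order of 0.26 for S3-C5 at the transition state and a bond order of 0.31 for C5-Br7. S3-C5 stands at 28% of its change in bond order, and C5-Br7 stands at 67% of its change in bond order. On average the two forming and breaking bonds stand at 47% of their change in bond order, with a synchronicity of 0.59 at the transition state. The blind forecast that the transition state would be central holds: the saddle point is central. The path runs in two stages through a single transition state, with no minimum between them.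

On to the energies, which need their convention stated once. Barriers are counted from the complex of the two partners; unless something else is named they are given in electronic energy, in a conductor-like polarizable continuum model of acetonitrile, at ωB97M-V/def2-TZVP//B3LYP-D3(BJ)/ma-def2-SVP (with p functions on hydrogen); the geometries were optimised in that medium too.

Frontier orbitals come before the energy split. The gap from the HOMO of partner B to the LUMO of partner A at B3LYP-D3(BJ)/ma-def2-SVP (with p functions on hydrogen), 6.4 eV, is larger than the gap from the HOMO of partner A to the LUMO of partner B at B3LYP-D3(BJ)/ma-def2-SVP (with p functions on hydrogen), 5.9 eV.

What does the climb cost each partner in shape, and what comes from their contact? In the computed split, the 0.1 kcal/mol of electronic energy to distort partner A, the 21.1 kcal/mol of electronic energy to distort partner B and the electronic interaction energy of -9.4 kcal/mol between them add up to the barrier of 11.8 kcal/mol in electronic energy above the separated molecules at B3LYP-D3(BJ)/ma-def2-SVP (with p functions on hydrogen) in a conductor-like polarizable continuum model of acetonitrile.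

Then the two ends of the path. Between them lies a reaction energy in electronic energy between the minima at the two ends of the path at ωB97M-V/def2-TZVP//B3LYP-D3(BJ)/ma-def2-SVP (with p functions on hydrogen) in a conductor-like polarizable continuum model of acetonitrile that comes to -6.0 kcal/mol.

Last comes the height from the complex, a barrier in electronic energy above the complex of the two partners at ωB97M-V/def2-TZVP//B3LYP-D3(BJ)/ma-def2-SVP (with p functions on hydrogen) in a conductor-like polarizable continuum model of acetonitrile that comes to 22.0 kcal/mol. The blind forecast of 27.0 kcal/mol for the barrier in electronic energy above the complex of the two partners at ωB97M-V/def2-TZVP//B3LYP-D3(BJ)/ma-def2-SVP (with p functions on hydrogen) in a conductor-like polarizable continuum model of acetonitrile came out 5.0 kcal/mol too high.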